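`Cl[C:9]#[N+:6][N-:1]c1ccccc1.C1C[C:8](=[O:7])C1`

Two new bonds have to be made, C9-O7 and N1-C8, and no bond has to be broken outright in the reaction `Cl[C:9]#[N+:6][N-:1]c1ccccc1.C1C[C:8](=[O:7])C1>>Cl[C:9]1=[N:6][N:1](c2ccccc2)[C:8]2(CCC2)[O:7]1`. As drawn, from left to right, this step is a 1,3-dipolar cycloaddition of a nitrile imine to a carbonyl group. The left side holds two separate molecules. One of them, `Cl[C:9]#[N+:6][N-:1]c1ccccc1`, is an open chain of C9, N6 and N1, drawn with a triple bond C9-N6, a formal positive charge on N6 and a formal negative charge on N1. Chlorine is attached to C9 and a phenyl group to N1. The other molecule, `[O:7]=[C:8]1CCC1`, is cyclobutanone, a four-membered carbon ring in which C8 is the carbonyl carbon and O7 the carbonyl oxygen. The right side holds a single molecule, `Cl[C:9]1=[N:6][N:1](c2ccccc2)[C:8]2(CCC2)[O:7]1`, in which N6 and N1 carry no formal charge. O7 is bonded to C9 on this side and N1 to C8, so C9, N6, N1, C8 and O7 form a five-membered ring. C9-N6 is a double bond here, and O7-C8 drops to a single bond. C9 is now a ring carbon bearing chlorine and O7 at one end of that double bond. C8 has become a saturated carbon carrying O7 and N1, and it is the spiro atom shared by the new ring and the four-membered ring. In this class two molecules become one; a reaction energy here is the product side's energy less the reactant side's, taken between the separate, relaxed molecules of the two sides; geometries, harmonic frequencies and energies are all computed at B3LYP-D3(BJ)/def2-SVP in the gas phase. In electronic energy the reaction energy is -51.7 kcal/mol, with zero-point energy -47.1 kcal/mol: this step's correction comes to +4.6 kcal/mol. The correction is a change in zero-point energy, the energy that every vibration keeps even at absolute zero: one molecule made from two has more vibrations than the two had together. For the 22,029 computed steps of whatever class in which two molecules become one, the largest with 28 non-hydrogen atoms, the median of the corrections is +4.5 kcal/mol and four in five fall between +3.4 kcal/mol and +5.6 kcal/mol; so a step of no known class is estimated by its electronic reaction energy plus 4.5 kcal/mol, with 1.1 kcal/mol as the margin. That margin comes from the classes counted, most of them cycloadditions, and holds less often outside them. Narrowed to this class (67 counted steps) the median correction is +5.2 kcal/mol and four in five fall between +4.2 kcal/mol and +6.3 kcal/mol; the step told here stands inside that range. On a further step of the class the estimate of the reaction energy with zero-point energy is its electronic reaction energy plus 5.2 kcal/mol, give or take 1.1 kcal/mol, as far as that range reaches from the median; the two margins come from how far the corrections scatter; the error of the level itself is in neither. Worked on this step, the rule by the count of molecules gives -47.2 kcal/mol; computed: -47.1 kcal/mol; 0.1 kcal/mol apart, inside the count's margin of 1.1 kcal/mol. The class's rule yields -51.7 kcal/mol plus 5.2 kcal/mol, that is -46.5 kcal/mol, and leaves 0.6 kcal/mol to the computed -47.1 kcal/mol: inside the class's margin of 1.1 kcal/mol; of the two the rule by the count of molecules lands nearer.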